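`Fc1ccccc1[C:5]1=[C:9](C(F)(F)F)[CH2:1][N:3]=[N:2][CH2:6]1>>Fc1ccccc1[C:5]([C:9](C(F)(F)F)=[CH2:1])=[CH2:6].[N:3]#[N:2]`

`CC(C)[C:5]1=[C:9](C(F)(F)F)[CH2:1][N:3]=[N:2][CH2:6]1>>CC(C)[C:5]([C:9](C(F)(F)F)=[CH2:1])=[CH2:6].[N:3]#[N:2]`

Taken from left to right as drawn, each of the two reactions is a retro-Diels-Alder loss of dinitrogen from a 3,6-dihydropyridazine to a diene.

Both the 2-fluorophenyl member and the isopropyl member have on the left-hand side a six-membered ring of four carbons and two nitrogens, running C1, N3, N2, C6, C5, C9 and closing back to C1. In this ring N2-N3 and C9-C5 are drawn as double bonds, and C9 carries a trifluoromethyl group. On the right-hand side of each reaction stand two molecules: dinitrogen, made up of N2 and N3, and an open-chain diene with the carbon sequence C1, C9, C5, C6. The bonds C1-N3 and C6-N2 are gone, and the ring with them. C1-C9 and C5-C6, single on the left, are new double bonds on the right; N2-N3 is a triple bond there; C9-C5 drops to a single bond. The one group that differs between the two reactions is the substituent on C5: a 2-fluorophenyl group in the 2-fluorophenyl member, an isopropyl group in the isopropyl member. On both sides of each reaction this group stands on C5, an atom of the changing bonds C5-C6 and C9-C5. Its position is next to C6, the carbon of C6-N2; C1 and N2 lie two bonds from C5, and N3 lies three bonds from it.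

Neither kind of energy has structures of its own: structures and harmonic frequencies are those of B3LYP-D3(BJ)/def2-SVP; the reaction energies compared come from the single level B3LYP-D3(BJ)/def2-SVP, for the gas phase; two reaction energies within 1.0 kcal/mol of each other are too close to call; otherwise the more negative one is named as the lower; one definition serves both members: right-hand side less left-hand side, taken between the separate, relaxed molecules of the two sides; free energy is meant at 298.15 K, with each molecule as an ideal gas at 1 atm; one molecule ends as two in both reactions: translation and rotation are gained at the cost of vibration, a gain of entropy that the free energy counts and the electronic energy does not. Taken in electronic energy, the reaction energy is -28.5 kcal/mol in the 2-fluorophenyl member's case and -27.9 kcal/mol in the isopropyl member's; neither is named as the lower, since 0.6 kcal/mol is too close to call. The 2-fluorophenyl member's reaction energy in free energy amounts to -43.5 kcal/mol, the isopropyl member's to -42.1 kcal/mol: a difference of 1.4 kcal/mol, and the 2-fluorophenyl member lies lower. On paper, the isopropyl member's reaction forwards and the 2-fluorophenyl member's backwards add up to an exchange, whose energy is the isopropyl member's reaction energy less the 2-fluorophenyl member's. From electronic energy to free energy, -15.0 kcal/mol is the shift of the 2-fluorophenyl member's reaction energy and -14.2 kcal/mol that of the isopropyl member's; with its sign, the difference is +0.6 kcal/mol before and +1.4 kcal/mol after the change, 0.8 kcal/mol apart. For this class the count runs over 315 pairs, which draw on 253 reactions: the median shift of a reaction energy is 14.8 kcal/mol in size, the median change of a difference 0.4 kcal/mol; eight in ten differences change by 0.8 kcal/mol or less; a lower member can be named in electronic energy in 240 pairs: in free energy the same member is lower in 216, the other in none, and the call is too close in 24; the pairs counted for the class include this pair. In the case of one more pair from this class, the difference in free energy can be put equal to the one in electronic energy, a rule that is off by 0.8 kcal/mol or less eight times out of ten; of the 240 ranked pairs the ranking survives in 216; a difference changes by 0.4 kcal/mol in the median, a reaction energy on its own shifts by 14.8 kcal/mol: at least twice as much; the 0.8 kcal/mol reflects how the differences scatter, not how accurate the harmonic treatment is. Carried over unchanged, this pair's difference would be off by 0.8 kcal/mol, within the 0.8 kcal/mol allowed; no ranking can be given in electronic energy; in free energy the 2-fluorophenyl member is the lower.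

How often such an estimate holds was counted on some computed cases of the class; for further cases it may hold less often.

On the same geometries the more reliable ωB97M-V/def2-TZVP gives electronic reaction energies of -35.2 kcal/mol for the 2-fluorophenyl member and -34.4 kcal/mol for the isopropyl member.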